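`C[c:2]1[n:6][n:8](C2OCCO2)[c:3](=O)[o:1]1`

A methyl group sits on C2 and a dioxolane ring, joined through the carbon between its two oxygens, sits on N8 in the reaction as drawn: `C[c:2]1[n:6][n:8](C2OCCO2)[c:3](=O)[o:1]1>>C[C:2]#[N+:6][N-:8]C1OCCO1.O=[C:3]=[O:1]`. As drawn, from left to right, this step is a loss of carbon dioxide from a 1,3,4-oxadiazol-2(3H)-one to a nitrile imine.

The reactant is one five-membered ring, and its atoms run O1, C2, N6, N8, C3 around it. C2 carries the methyl group, has a double bond to N6 and has a single bond to O1. N6 carries no substituent and is joined to N8 by a single bond. N8 stands between N6 and C3 and carries the dioxolane ring. The carbon of that ring attached to N8 bears two oxygens and one hydrogen. C3 is the carbonyl carbon of the ring: it bears an unlabelled oxygen by a double bond and has single bonds to N8 and O1. The ring therefore holds a carbon between a nitrogen and an oxygen twice, at C2 and at C3, and O1 is shared by both.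

Two ring bonds break in this step: C2-O1 and N8-C3. The ring opens into two pieces, one made of C3 with its two oxygens and the other of C2, N6 and N8 with their groups. In the open-chain product, C2-N6 rises to a triple bond, N6 bears a positive formal charge and N8 a negative one. N8 keeps the dioxolane ring and C2 keeps the methyl group. In the carbon dioxide, C3-O1 rises to a double bond, and C3 bears two double bonds to oxygen.

Gas phase, electronic energies, barriers from the reactant at its lowest located minimum; the geometries come from B3LYP-D3(BJ)/def2-SVP. The barrier of this step: 53.9 kcal/mol at B3LYP-D3(BJ)/def2-SVP; 59.0 kcal/mol at ωB97M-V/def2-TZVP; the move, +5.1 kcal/mol. Of its class 83 steps are computed alike: for them that move has a median of +5.6 kcal/mol, and eight of ten lie between +5.0 kcal/mol and +6.7 kcal/mol: this step lies inside that span. The barrier at B3LYP-D3(BJ)/def2-SVP with the class's median added came within 1.1 kcal/mol of the barrier at ωB97M-V/def2-TZVP in eight of ten or more of these steps: allow for as much on a next step of the class. For this step too the sum came within the allowance: 59.5 kcal/mol, 0.5 kcal/mol from its barrier at ωB97M-V/def2-TZVP; with nothing added the two barriers lie 5.1 kcal/mol apart; this step is one of the 83 steps counted.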